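Which bonds change in this step, and what does the calculation give for its barrier?

Let us start from the drawing, with the labelled reaction in front of us: `C[C:6](=O)[N:3](C)/[C:2](C)=[N:5]/C1CC1>>C[C:6](=O)[N:5](C1CC1)/[C:2](C)=[N:3]/C`. In the reactant, C6 is the carbonyl carbon of an acetyl group: it bears a doubly bonded oxygen and a methyl group, and its third bond runs to N3. N3 carries a methyl group of its own and a single bond to C2. C2 bears a methyl group too, and a double bond to N5. N5 carries a cyclopropyl group, a ring of three carbons. Both nitrogens are attached to C2, and neither bears a hydrogen.

As drawn, from left to right, this step is a 1,3-shift of an acyl group between the two nitrogens of an amidine.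

Now take the bonds one at a time, reading the right side of the arrow against the left. C6-N3 breaks, and N3 loses the acetyl group. C6-N5 forms, a new bond between the carbonyl carbon and the nitrogen with the cyclopropyl group. N3-C2 rises to a double bond, and C2-N5 drops to a single bond. So N5 now bears the acetyl group, the cyclopropyl group and a single bond to C2, while N3 bears its methyl group and a double bond to C2. Reactant and product are isomers. The oxygen and methyl group on C6, the methyl group on C2 and the three-membered ring all stay as drawn.

On geometries from B3LYP-D3(BJ)/def2-SVP throughout: electronic energies in the gas phase, with barriers from the reactant at its lowest located minimum. -0.1 kcal/mol: by so much this step's barrier moves from B3LYP/def2-SVP, 31.1 kcal/mol, to B3LYP-D3(BJ)/def2-SVP, 31.0 kcal/mol. Over 68 steps of the class, computed alike, that change has a median of -0.2 kcal/mol; its middle eight tenths run from -1.0 kcal/mol to +0.8 kcal/mol: this step lies inside that span. The class's median move, -0.2 kcal/mol, is small: what counts on a next step of this class computed alike is the allowance: the barrier at B3LYP/def2-SVP with the median added came within 1.0 kcal/mol of the barrier at B3LYP-D3(BJ)/def2-SVP in eight of ten or more of these steps. For this step the sum is 30.9 kcal/mol and the barrier at B3LYP-D3(BJ)/def2-SVP 31.0 kcal/mol: 0.1 kcal/mol apart, within the allowance; without the median added the miss is 0.1 kcal/mol; this step is one of the 68 steps counted.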